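What barrier does this step have in two kinds of calculation, and what do I allow for on a next step of its class?

Read the groups off the drawing first: `C[C:8]#[N+:4][C-:2](c1ccoc1)[CH:7]=[C:9](C)[CH3:1]>>C/[CH:8]=[N:4]/[C:2](c1ccoc1)=[CH:7]\[C:9](C)=[CH2:1]`. On the left, C8 carries a methyl group and is triply bound to N4, which bears the formal positive charge; C2 bears the formal negative charge, a furan ring and the vinyl carbon C7. The step drawn here, read from left to right, is a [1,6] shift of hydrogen from a methyl group, cis to the dipole on the far carbon of the vinyl group, to the nitrile carbon of a C-vinyl nitrile ylide, giving a 2-azatriene. C7 is a CH joined by a double bond to C9, and C9 carries two methyl groups, one of which is C1, the carbon that holds H1. The H1-C1 bond breaks and the H1-C8 bond forms. C1-C9 rises to a double bond, C7-C2 rises to a double bond, and C9-C7 drops to a single bond. The product is neutral: C8 now bears the former H1 and its methyl group and has a double bond to N4, and C1 is a methylene end.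

Both barriers are electronic energies in the gas phase, counted from the reactant at its lowest located minimum, on geometries from B3LYP-D3(BJ)/def2-SVP. This step's barrier is 11.3 kcal/mol at B3LYP-D3(BJ)/def2-SVP and 14.8 kcal/mol at ωB97M-V/def2-TZVP: it moves by +3.5 kcal/mol. The moves of 166 steps computed alike in its class have the median +2.8 kcal/mol; eight of ten moves range from +2.0 kcal/mol to +3.6 kcal/mol: this step lies inside that span. For a next step of this class computed alike, add the class's median to its barrier at B3LYP-D3(BJ)/def2-SVP and allow 0.8 kcal/mol either way for the barrier at ωB97M-V/def2-TZVP: in eight of ten cases or more a counted step stayed within the allowance. Taken as it is, this step's barrier at B3LYP-D3(BJ)/def2-SVP misses the one at ωB97M-V/def2-TZVP by 3.5 kcal/mol; adding the median gives 14.1 kcal/mol and leaves 0.7 kcal/mol: within the allowance. This step belongs to the 166 steps counted.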